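Three bonds have to be made or broken in `C[CH:5](C)[C:8](=O)[CH:2]=[N+:1]=[N-:4]>>C[CH:5](C)[CH:2]=[C:8]=O.[N:1]#[N:4]`: C5-C2 forms, C5-C8 breaks, and C2-N1 breaks.

As drawn, from left to right, this step is a Wolff rearrangement.

Reading the drawn structures atom by atom, C5 is the central carbon of the isopropyl group; it is bonded to the carbonyl carbon C8 on the left of the arrow and to C2 on the right. C8-C2 rises to a double bond. N1 and N4 leave C2 as `N#N`, and the other product is `CC(C)C=C=O`.

Before trusting any barrier for this step, what has to be known? The saddle point and the minima on both sides were optimised at B3LYP-D3(BJ)/def2-SVP. The two other levels, B3LYP-D3(BJ)/6-31G(d) and M06-2X/6-31G(d), are single points on those same structures. Two questions stay open. How far does the barrier shift on passing from the geometry's own level to each of the others? And how high does it stand at each of the three?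

The way of counting has to be fixed ahead of any number: barriers are counted from the reactant at its lowest located minimum; unless something else is named they are given in electronic energy, in the gas phase, at B3LYP-D3(BJ)/def2-SVP.

What does exchanging the basis set alone do? Going from B3LYP-D3(BJ)/def2-SVP to B3LYP-D3(BJ)/6-31G(d)//B3LYP-D3(BJ)/def2-SVP, in electronic energy in the gas phase, lowers the barrier, counted from the reactant at its lowest located minimum, by 3.0 kcal/mol. And the third level, which differs from the geometry's own in both functional and basis set? Going from B3LYP-D3(BJ)/def2-SVP to M06-2X/6-31G(d)//B3LYP-D3(BJ)/def2-SVP, in electronic energy in the gas phase, lowers the barrier, counted from the reactant at its lowest located minimum, by 2.6 kcal/mol.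

With the shifts in hand, the barriers themselves remain to be seen, one level after another. Keeping the structures of the saddle point and of the minima on both sides as B3LYP-D3(BJ)/def2-SVP gave them, the barrier in electronic energy above the reactant at its lowest located minimum in the gas phase is 42.4 kcal/mol at B3LYP-D3(BJ)/def2-SVP, 39.3 kcal/mol at B3LYP-D3(BJ)/6-31G(d) and 39.8 kcal/mol at M06-2X/6-31G(d).

One further quantity is still open: how much energy separates the two sides of the drawn equation, `CC(C)C(=O)C=[N+]=[N-]` on one and `CC(C)C=C=O` with `N#N` on the other? The step comes with a reaction energy of -21.7 kcal/mol in electronic energy between the separate, relaxed molecules of the two sides at B3LYP-D3(BJ)/def2-SVP in the gas phase. Next in the same order stands a reaction energy of -22.8 kcal/mol in electronic energy between the separate, relaxed molecules of the two sides at B3LYP-D3(BJ)/6-31G(d)//B3LYP-D3(BJ)/def2-SVP in the gas phase. The last of the three is a reaction energy of -27.8 kcal/mol in electronic energy between the separate, relaxed molecules of the two sides at M06-2X/6-31G(d)//B3LYP-D3(BJ)/def2-SVP in the gas phase.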